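`CC(=O)OC[C:10](=[O:6])[CH:8]=[C:1]=[O:4].[CH:7]#[CH:5]>>CC(=O)OC[c:10]1[o:6][cH:7][cH:5][c:1](=[O:4])[cH:8]1`

`Clc1ccccc1[C:10]([CH:8]=[C:1]=[O:4])=[O:6].[CH:7]#[CH:5]>>Clc1ccccc1-[c:10]1[cH:8][c:1](=[O:4])[cH:5][cH:7][o:6]1`

Each of the two reactions drawn here, read from left to right, is a [4+2] cycloaddition of an alpha-oxoketene with an alkyne to a 4H-pyran-4-one.

The acetoxymethyl member and the 2-chlorophenyl member share the same reacting core and the same partner. The partner is acetylene, with C7 and C5 joined by a triple bond. The other molecule carries a ketone carbonyl, C10 double-bonded to O6. C10 is joined to C8, and C8 is double-bonded to C1, the ketene carbon that bears O4. The four atoms O6, C10, C8 and C1 make up the chain that takes up the alkyne. Two bonds form: O6-C7 and C1-C5. No bond breaks outright. C10-C8 rises to a double bond, O6-C10 drops to a single bond, C8-C1 drops to a single bond, and C7-C5 drops to a double bond. The one change between the members is the group on C10. That carbon takes on no new bond partner, but it is bonded directly to O6, which receives one of the new bonds. In the acetoxymethyl member the group is a methylene carbon carrying an acetate ester through oxygen. In the 2-chlorophenyl member it is a benzene ring joined to C10, with chlorine on the ring carbon next to the point of attachment. Each product is a six-membered ring of O6, C7, C5, C1, C8 and C10, with O4 as the carbonyl oxygen on C1 and the varied group on C10, next to the ring oxygen.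

The geometries come from B3LYP-D3(BJ)/def2-SVP for both kinds of energy, the harmonic frequencies from the same level; a gap is called only where it is larger than 1.0 kcal/mol; the zero of both barriers is the separated molecules; the numbers compared are barriers at B3LYP-D3(BJ)/def2-SVP in the gas phase; for the free energies every molecule counts as an ideal gas at 1 atm and 298.15 K; from two separated molecules a barrier in free energy also counts the free motion that is lost when the two move as one at the saddle point, which the electronic energy leaves out.

The acetoxymethyl member's barrier stands at 15.9 kcal/mol and the 2-chlorophenyl member's at 14.8 kcal/mol in electronic energy; between the two lies a gap of 1.1 kcal/mol, the 2-chlorophenyl member being the lower.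

In free energy, the acetoxymethyl member has a barrier of 26.8 kcal/mol and the 2-chlorophenyl member one of 26.1 kcal/mol: the two lie 0.7 kcal/mol apart, too close to call.

From electronic energy to free energy the acetoxymethyl member's barrier moves by +10.9 kcal/mol and the 2-chlorophenyl member's by +11.3 kcal/mol; the gap, the 2-chlorophenyl member's barrier less the acetoxymethyl member's, goes from -1.1 kcal/mol to -0.7 kcal/mol: a move of 0.4 kcal/mol.

Over 301 counted pairs, made of 218 reactions of this class, barriers move by 12.7 kcal/mol in the median, gaps by 0.5 kcal/mol, each taken without its sign; in eight of ten pairs the gap moves by 0.8 kcal/mol at most; where the gap is called in electronic energy, in 196 pairs, the order holds in free energy in 170, turns in none and is too close to call in 26; the count takes in this pair too.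

When a further pair of the class is taken up, the gap in electronic energy carries over to free energy as it is, within 0.8 kcal/mol in eight cases of ten; a single barrier is another matter: its median move, 12.7 kcal/mol, is at least twice the gap's, 0.5 kcal/mol; how true the harmonic treatment is lies outside these numbers.

For this pair the gap's move is 0.4 kcal/mol: within the 0.8 kcal/mol that covers eight cases of ten; the 2-chlorophenyl member has the lower barrier in electronic energy; in free energy the two are too close to call.

How often such an estimate holds was counted on some computed cases of the class; for further cases it may hold less often.

B3LYP-D3(BJ)/def2-SVP puts the electronic barriers too low: on the same geometries ωB97M-V/def2-TZVP gives 22.5 kcal/mol for the acetoxymethyl member and 22.5 kcal/mol for the 2-chlorophenyl member. By those values the two barriers are too close to rank.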